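In `CC(C)O[CH2:2]/[CH:8]=[CH:6]\[CH:5]=[CH:4]/[CH:1]=[CH2:10]>>CC(C)O/[CH:2]=[CH:8]/[CH:6]=[CH:5]\[CH:4]=[CH:1]/[CH3:10]`, which bonds have to be made and broken, and how high is the barrier?

The bond to be made is H2-C10, and the bond to be broken is H2-C2. Hydrogen H2 starts on C2 and ends on C10, the other end of the carbon chain. The step drawn here, read from left to right, is a [1,7]-sigmatropic hydrogen shift.

Let us take the reactant atom by atom. It is an isopropyl ether, and it contains no ring. Its oxygen carries the isopropyl group on one side and, on the other, an open chain of seven carbons, in the order C2, C8, C6, C5, C4, C1, C10. C2 is a methylene carbon: it bears the oxygen, H2, a second hydrogen and C8. The chain holds three double bonds, C8-C6, C5-C4 and C1-C10, and the first two of these are drawn cis. C10 is a methylene end and bears hydrogens alone. The isopropoxy group on C2 is the only substituent on the chain, so the carbon that gives up H2 is the one that bears the oxygen.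

Six further bonds change order as H2 moves across. C2-C8 rises to a double bond, and C8-C6 drops to a single bond. C6-C5 rises to a double bond, and C5-C4 drops to a single bond. C4-C1 rises to a double bond, and C1-C10 drops to a single bond.

In the product, C10 is a methyl carbon. C2 now bears the oxygen, one hydrogen and a double bond to C8, drawn trans, which makes the product an enol ether.

Counted from the reactant at its lowest located minimum: electronic energies, gas phase, geometries from B3LYP-D3(BJ)/def2-SVP throughout. Between M06-2X/def2-TZVP and ωB97M-V/def2-TZVP this step's barrier moves by +1.6 kcal/mol: from 24.5 kcal/mol to 26.1 kcal/mol. The 210 steps of its class computed alike show +1.3 kcal/mol in the median for that change, eight of ten between +0.7 kcal/mol and +1.8 kcal/mol: this step lies inside that span. A next step of this class computed alike: its barrier at M06-2X/def2-TZVP plus the class's median, give or take 0.6 kcal/mol, is what to expect at ωB97M-V/def2-TZVP: it held in eight of ten or more of these steps. On this step itself 24.5 kcal/mol with the median added gives 25.8 kcal/mol, 0.3 kcal/mol from the 26.1 kcal/mol at ωB97M-V/def2-TZVP: within that allowance; taken as it is, the barrier at M06-2X/def2-TZVP misses that at ωB97M-V/def2-TZVP by 1.6 kcal/mol; this step is itself among the 210 steps counted.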